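Two bonds have to be made in `CS/[CH:2]=[CH:7]/[CH:4]=[CH2:1].c1coc([CH:3]=[O:9])n1>>CS[C@H:2]1[CH:7]=[CH:4][CH2:1][O:9][C@@H:3]1c1ncco1`: C2-C3 and C1-O9. The aldehyde carbon C3, which carries the oxazole ring, joins C2, the diene carbon that bears the methylthio group, and the aldehyde oxygen O9 joins the methylene end C1. The other bonds among these atoms change as well: C3-O9 drops to a single bond, C2-C7 drops to a single bond, C4-C1 drops to a single bond, and C7-C4 rises to a double bond. The atoms C2, C7, C4, C1, O9 and C3 make up the six-membered ring of the product, with stereocentres at C2 and C3. The step drawn here, read from left to right, is a hetero-Diels-Alder reaction of a diene with a heterodienophile.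

The saddle point and the minima on both sides were optimised at B3LYP-D3(BJ)/def2-SVP in the gas phase. At the saddle point the reacting atoms form a ring of six atoms, and the transition state is exo. Every other level enters as a single point on these geometries. How high does the saddle point lie above the separated molecules? What energy separates the two sides of the step? And how far does each number differ from level to level?

Unless the sentence names something else, read every energy as electronic energy at B3LYP-D3(BJ)/def2-SVP in the gas phase and every barrier as measured from the separated molecules. The geometry's own level gives a 19.2 kcal/mol barrier above the separated molecules, in electronic energy at B3LYP-D3(BJ)/def2-SVP in the gas phase. For the two sides of the step the calculation arrives at a reaction energy that comes to -24.1 kcal/mol between the separate, relaxed molecules of the two sides, in electronic energy at B3LYP-D3(BJ)/def2-SVP in the gas phase.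

The remaining levels are taken one functional after another, and within a functional one basis set after another. The first single point exchanges the basis set and yields an 18.8 kcal/mol barrier above the separated molecules, in electronic energy at B3LYP-D3(BJ)/6-31G(d)//B3LYP-D3(BJ)/def2-SVP in the gas phase. Its counterpart for the two sides is a reaction energy that comes to -24.0 kcal/mol between the separate, relaxed molecules of the two sides, in electronic energy at B3LYP-D3(BJ)/6-31G(d)//B3LYP-D3(BJ)/def2-SVP in the gas phase. With B3LYP-D3(BJ)/def2-SVP as the reference, B3LYP-D3(BJ)/6-31G(d)//B3LYP-D3(BJ)/def2-SVP moves the barrier, counted from the separated molecules, by no more than 0.4 kcal/mol, in electronic energy in the gas phase: the two values count as about the same.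

A second functional enters with a 20.7 kcal/mol barrier above the separated molecules, in electronic energy at PBE0-D3(BJ)/def2-TZVP//B3LYP-D3(BJ)/def2-SVP in the gas phase. The step as a whole comes out with a reaction energy that comes to -25.3 kcal/mol between the separate, relaxed molecules of the two sides, in electronic energy at PBE0-D3(BJ)/def2-TZVP//B3LYP-D3(BJ)/def2-SVP in the gas phase. With B3LYP-D3(BJ)/def2-SVP as the reference, PBE0-D3(BJ)/def2-TZVP//B3LYP-D3(BJ)/def2-SVP gives a barrier, counted from the separated molecules, that is 1.5 kcal/mol higher, in electronic energy in the gas phase.

The third functional appears with two basis sets. The first of them provides a 21.0 kcal/mol barrier above the separated molecules, in electronic energy at M06-2X/6-31G(d)//B3LYP-D3(BJ)/def2-SVP in the gas phase. Across the step it provides a reaction energy that comes to -31.5 kcal/mol between the separate, relaxed molecules of the two sides, in electronic energy at M06-2X/6-31G(d)//B3LYP-D3(BJ)/def2-SVP in the gas phase. With B3LYP-D3(BJ)/def2-SVP as the reference, M06-2X/6-31G(d)//B3LYP-D3(BJ)/def2-SVP gives a barrier, counted from the separated molecules, that is 1.8 kcal/mol higher, in electronic energy in the gas phase. The second basis set brings a 22.9 kcal/mol barrier above the separated molecules, in electronic energy at M06-2X/6-311+G(d,p)//B3LYP-D3(BJ)/def2-SVP in the gas phase. Across the step the calculation then has a reaction energy that comes to -27.4 kcal/mol between the separate, relaxed molecules of the two sides, in electronic energy at M06-2X/6-311+G(d,p)//B3LYP-D3(BJ)/def2-SVP in the gas phase. With B3LYP-D3(BJ)/def2-SVP as the reference, M06-2X/6-311+G(d,p)//B3LYP-D3(BJ)/def2-SVP gives a barrier, counted from the separated molecules, that is 3.7 kcal/mol higher, in electronic energy in the gas phase.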